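In `CC1(C)C[C@H:5]2[N:8]=[N:3][C@:4]1(C)[N:6]=[N:1]2>>CC1(C)C[CH:5]=[N:8][N:3]=[C:4]1C.[N:1]#[N:6]`, which bonds have to be made and broken, and what happens to C4-N6 and N1-C5?

The step drawn here, read from left to right, is a retro-Diels-Alder loss of dinitrogen from the bicyclic adduct of an azine and an alkene.

Two bonds break, C4-N6 and N1-C5, and no pair of atoms that stood apart in the reactant gets a new bond. Every other change is a change of order between atoms that are already joined. C4-N3 rises to a double bond, and C5-N8 rises to a double bond. N8-N3 drops to a single bond. N6-N1 rises to a triple bond.

The reactant shows where these bonds sit. It is a bicycle with two bridgehead carbons, C4 and C5, linked by three bridges of two atoms each. One bridge is the pair N3 and N8, joined by a nitrogen-nitrogen double bond as drawn, with N3 on C4 and N8 on C5. The second is the pair N6 and N1, also joined by a double bond, with N6 on C4 and N1 on C5. The third bridge is made of two carbons: a methylene group on C5, and a quaternary carbon with two methyl groups on C4. Any two bridges, with the bridgeheads, make a six-membered ring.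

The two bridgeheads differ. C4 bears a methyl group and no hydrogen; its other bonds run to the quaternary carbon, N3 and N6. C5 bears one hydrogen; its other bonds run to the methylene group, N1 and N8. The two bonds that break are the two ends of one bridge, the one of N6 and N1.

What is new in the product is a single six-membered ring with the azine chain in it, from C4 through N3 and N8 to C5, and beside that ring stands dinitrogen, N1 and N6 bonded to nothing else.

B3LYP-D3(BJ)/def2-SVP for energies, geometries and harmonic frequencies alike, an ideal gas at 298.15 K and 1 atm; in this class one molecule passes through the saddle point, and barriers count from the reactant at its lowest located minimum. From electronic to Gibbs free energy a barrier adds three changes: zero-point energy, thermal enthalpy, and entropy times minus the temperature. 9.8 kcal/mol in electronic energy, 7.8 kcal/mol in free energy: a correction of -2.0 kcal/mol. By itself the entropy term is -0.4 kcal/mol: on one molecule's way to the saddle point, translation and nearly all rotation stay as they were. 214 reactions counted for the class: a median correction of -2.2 kcal/mol, four in five between -2.4 kcal/mol and -1.9 kcal/mol; here it lies inside that range. What to try on a further reaction of the class: take off 2.2 kcal/mol, allow a margin of 0.3 kcal/mol; at least four cases in five stayed inside that. What the median correction gives here, 7.6 kcal/mol, misses the computed 7.8 kcal/mol by 0.2 kcal/mol: inside the margin.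

How often such an estimate holds was counted on some computed cases of the class; for further cases it may hold less often.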